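`C#[C:3][CH:2](N)[CH2:7]/[C:9](C)=[N:5]\[H]`

Three bonds have to break and one has to form. C2-C3, C7-C9 and N5-H5 break, and C3-H5 forms. The starting molecule is `C#[C:3][CH:2](N)[CH2:7]/[C:9](C)=[N:5]\[H]`. Its named atoms can be read along a chain: H5 is bonded to the imine nitrogen N5, N5 is doubly bonded to C9, C9 bears a methyl group and is joined to the methylene carbon C7, C7 is joined to C2, and C2 carries the amino group and the ethynyl group, whose inner carbon is C3. Cutting C2-C3 and C7-C9 divides this chain into three parts, so three molecules leave. The pair C2 and C7 remains as `N[CH:2]=[CH2:7]`, in which C2-C7 rises to a double bond. The pair C9 and N5, once N5 has given up H5, remains as `C[C:9]#[N:5]`, in which the bond between C9 and N5 is drawn triple. C3 takes up H5 and leaves as `C#[CH:3]`. The whole step reads `C#[C:3][CH:2](N)[CH2:7]/[C:9](C)=[N:5]\[H]>>N[CH:2]=[CH2:7].C[C:9]#[N:5].C#[CH:3]`.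

For H5 to reach C3, the two ends of the chain have to meet. At the saddle point the reacting atoms H5, N5, C9, C7, C2 and C3 form a ring of six atoms. The saddle point and the minima on both sides of it were optimised at B3LYP-D3(BJ)/def2-SVP in the gas phase; every other level enters as a single point on those structures.

Two questions are open. How high is the barrier of a fragmentation that gives up three bonds for one new bond and two changes of bond order? And how does the number depend on the level at which it is evaluated? A convention is needed before any number: energies are given in electronic energy at B3LYP-D3(BJ)/def2-SVP in the gas phase, unless something else is named, and a barrier is counted from the minimum at the reactant end of the path.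

The shifts are told before the barriers. The dispersion term is taken on its own: at B3LYP-D3(BJ)/def2-SVP, in electronic energy, the D3(BJ) dispersion term moves the barrier, counted from the minimum at the reactant end of the path, by 0.5 kcal/mol, which counts as about the same. Next is the single point with the triple-zeta basis: set against B3LYP-D3(BJ)/def2-SVP, M06-2X/def2-TZVP//B3LYP-D3(BJ)/def2-SVP raises the barrier, counted from the minimum at the reactant end of the path, by 8.1 kcal/mol, both in electronic energy in the gas phase. For the remaining level, set against B3LYP-D3(BJ)/def2-SVP, ωB97M-V/def2-TZVP//B3LYP-D3(BJ)/def2-SVP raises the barrier, counted from the minimum at the reactant end of the path, by 9.1 kcal/mol, both in electronic energy in the gas phase.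

The barriers themselves are given in the same order of levels: with the saddle point and the minima on both sides kept as optimised at B3LYP-D3(BJ)/def2-SVP, the barrier in electronic energy above the minimum at the reactant end of the path in the gas phase comes to 66.2 kcal/mol at B3LYP-D3(BJ)/def2-SVP, 65.8 kcal/mol at B3LYP/def2-SVP, 74.3 kcal/mol at M06-2X/def2-TZVP and 75.3 kcal/mol at ωB97M-V/def2-TZVP.

What separates the minima at the two ends of the path? The geometry's own level yields a 21.4 kcal/mol reaction energy in electronic energy between the minima at the two ends of the path at B3LYP-D3(BJ)/def2-SVP in the gas phase. Leaving out the dispersion term gives a 17.1 kcal/mol reaction energy in electronic energy between the minima at the two ends of the path at B3LYP/def2-SVP//B3LYP-D3(BJ)/def2-SVP in the gas phase. The next single point returns a 21.1 kcal/mol reaction energy in electronic energy between the minima at the two ends of the path at M06-2X/def2-TZVP//B3LYP-D3(BJ)/def2-SVP in the gas phase. The final single point returns a 21.4 kcal/mol reaction energy in electronic energy between the minima at the two ends of the path at ωB97M-V/def2-TZVP//B3LYP-D3(BJ)/def2-SVP in the gas phase.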